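Two bonds have to be made in `O=[C:4]=[C:7](F)F.CC(C)C(C)(C)[C:8]#[CH:1]>>CC(C)C(C)(C)[C:8]1=[CH:1][C:4](=O)[C:7]1(F)F`: C7-C8 and C4-C1. No bond is drawn as breaking, but C7-C4 drops to a single bond and C1-C8 goes from a triple bond to a double bond. As drawn, from left to right, this step is a [2+2] cycloaddition of a ketene with an alkyne to a cyclobutenone.

Look at the two partners as drawn. In `O=[C:4]=[C:7](F)F` C4 is the carbonyl carbon, holding the oxygen, and C7 is the carbon with both fluorines on it. In `CC(C)C(C)(C)[C:8]#[CH:1]` C1 is the terminal alkyne carbon with its hydrogen, and C8 is the inner alkyne carbon, joined to a quaternary carbon that carries two methyl groups and an isopropyl group. So the drawing pairs the fluorine-bearing carbon with the substituted alkyne carbon, and the carbonyl carbon with the terminal one. The drawn product `CC(C)C(C)(C)[C:8]1=[CH:1][C:4](=O)[C:7]1(F)F` is a four-membered ring with a ketone, a carbon with two fluorines and one ring double bond. That double bond is C1-C8, the carbonyl carbon C4 is bonded to C1, and C7 is bonded to both C4 and C8.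

For the numbers, unless the sentence names something else, read every energy as electronic energy at B3LYP-D3(BJ)/def2-SVP in the gas phase and every barrier as measured from the complex of the two partners. The bond orders are of Wiberg's kind, in the IAO basis. The pair to watch is C4-C1 and C7-C8. 2% of the way along the stretch of the path in which the bonds change, the electronic energy at B3LYP-D3(BJ)/def2-SVP in the gas phase lies 3.5 kcal/mol above the complex of the two partners; C7-C8 measures 3.05 Å (bond order 0.01), C4-C1 measures 2.41 Å (0.11).

Where does the transition state lie? The transition state lies at 16% of the stretch of the path in which the bonds change. In the calculation this saddle point carries a 5.6 kcal/mol barrier above the complex of the two partners, in electronic energy at B3LYP-D3(BJ)/def2-SVP in the gas phase. The same saddle point at the second level carries an 8.5 kcal/mol barrier above the complex of the two partners, in electronic energy at ωB97M-V/def2-TZVP//B3LYP-D3(BJ)/def2-SVP in the gas phase.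

How far have the two forming bonds come by then? The two forming bonds have made 19% of their change in bond order at the transition state, on average: by that measure (under 40% early, over 60% late) it is early; where it lies on the way, in per cent of the stretch, is another measure. And which of the two, C4-C1 or C7-C8, has come further at that point? C4-C1 is further along than C7-C8 at the transition state.

Looking along the whole stretch, do C4-C1 and C7-C8 change together or one after the other? Along the path C4-C1 changes before C7-C8. How far apart do the two sit in timing? C4-C1 has made half of its change by 22% of the stretch of the path in which the bonds change, while C7-C8 has made half of its change by 64% of that stretch. The path runs in two stages through a single transition state, with no minimum between them.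

Now the atoms to look at are C7 and C8. 50% of the way along the stretch of the path in which the bonds change, the electronic energy at B3LYP-D3(BJ)/def2-SVP in the gas phase lies 1.8 kcal/mol below the complex of the two partners; C7-C8 measures 2.51 Å (bond order 0.33), C4-C1 measures 1.55 Å (0.83). The path goes on beyond the point at 50% of that stretch: the energy there is still 66.7 kcal/mol above the minimum at the product end of the path. Overall the step shows a -68.5 kcal/mol reaction energy between the minima at the two ends of the path, in electronic energy at B3LYP-D3(BJ)/def2-SVP in the gas phase.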